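The bonds to be made and broken are named by the atom labels of this drawing: `c1ccc([C:6]#[N+:9][CH2-:1])cc1.C1[CH:3]=[CH:5]1>>c1ccc([C:6]2=[N:9][CH2:1][C@@H:5]3C[C@H:3]23)cc1`. The step drawn here, read from left to right, is a 1,3-dipolar cycloaddition of a nitrile ylide to an alkene. The product side has two new bonds, C6-C3 and C1-C5, and neither has a counterpart on the left. The left side holds two molecules. One is the nitrile ylide, a three-atom chain running from C6 through N9 to C1, with its triple bond at the C6 end, a formal positive charge on N9 and a formal negative charge on C1. C6 carries the phenyl ring, and C1 is a methylene end with two hydrogens. The other molecule is cyclopropene, a ring of three carbons in which C3 and C5 are joined by a double bond and the third carbon is a methylene group. The right side holds one molecule, a bicyclic imine. In it, C3-C5 drops to a single bond, and no bond is drawn as broken outright. The two new bonds close a ring of five atoms, C6, N9, C1, C5 and C3, which shares C3-C5 with the three-membered ring. The triple bond of the ylide is drawn double in the product, and neither formal charge remains. C3 and C5 each carry one hydrogen and are drawn as stereocentres. For both reaction energies the reactant side's energy is taken off the product side's: a difference between the separate, relaxed molecules of the two sides; the class is one in which two molecules become one; the geometries, the harmonic frequencies and the energies all come from one level, B3LYP-D3(BJ)/def2-SVP in the gas phase; each species counts as an ideal gas at 1 atm, 298.15 K. In electronic energy the reaction energy is -99.3 kcal/mol, in free energy -79.1 kcal/mol: this step's correction comes to +20.2 kcal/mol. Two molecules end as one, so free motion has turned into vibration: the entropy term alone comes to +15.2 kcal/mol; the rest of the correction, +5.0 kcal/mol, is zero-point energy and thermal enthalpy. Whatever the class, over 22,021 computed steps in which two molecules become one, the largest with 28 non-hydrogen atoms, the correction has a median of +18.1 kcal/mol, and four in five lie between +16.1 kcal/mol and +19.7 kcal/mol; a step of an unknown class can go by this: add 18.1 kcal/mol to its electronic reaction energy, give or take 2.0 kcal/mol. The margin is too narrow for some kinds of joining, though, whose correction is only about 15 kcal/mol. Narrowed to this class (262 counted steps) the median correction is +19.4 kcal/mol and four in five fall between +18.3 kcal/mol and +20.3 kcal/mol; the step told here stands inside that range. Knowing the class sharpens the estimate: add 19.4 kcal/mol to the electronic reaction energy of a further step to reach the one in free energy, margin 1.1 kcal/mol, as far as that range reaches from the median; a margin here is on the correction alone, not on the reaction energy's own accuracy. This step by the coarser rule: -81.2 kcal/mol, against -79.1 kcal/mol from the calculation, a gap of 2.1 kcal/mol, outside that rule's margin of 2.0 kcal/mol. The class's rule on this step: -99.3 kcal/mol plus 19.4 kcal/mol gives -79.9 kcal/mol, 0.8 kcal/mol from the computed -79.1 kcal/mol, inside the class's margin of 1.1 kcal/mol; the nearer estimate is the class's.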